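I start with the ring of the reacting atoms at the saddle point, six atoms in all, and to name them I write out the step: `o1[cH:9][cH:1][cH:6][cH:5]1.O=[N+]([O-])[CH:2]=[CH2:8]>>O=[N+]([O-])[C@@H:2]1[C@@H:5]2O[C@@H:9]([CH:1]=[CH:6]2)[CH2:8]1`

I read the labels. C9, C1, C6 and C5 are the four carbons of the five-membered ring `[cH:6]1[cH:1][cH:9]o[cH:5]1`, and an oxygen joins C9 to C5. C2 and C8 are the two alkene carbons of `[CH2:8]=[CH:2][N+](=O)[O-]`. C2 carries the nitro group. C8 is the methylene end.

Now the product side. C9-C8 forms. C5-C2 forms. Those are two new bonds, and the oxygen now bridges C9 and C5. C1-C6 rises to a double bond. C9-C1 drops to a single bond. C6-C5 drops to a single bond. C8-C2 drops to a single bond. The nitro group stays on C2.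

The step drawn here, read from left to right, is a Diels-Alder reaction.

The transition state is exo. I fix one set of structures: the saddle point and the minima on both sides were optimised at B3LYP-D3(BJ)/def2-SVP. Every other level is a single point on those structures. So I ask three things. How high is this barrier at each level? Which way does each change of level shift it, and by how much? What becomes of the reaction energy? I leave all three open for now.

The setting, unless another is named: electronic energy, B3LYP-D3(BJ)/def2-SVP, the gas phase, with a barrier measured from the separated molecules.

Shifts come first. I go by the names of the levels: the one that lacks the dispersion suffix, then the other one on the same basis set, then the two on other basis sets.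

Going from B3LYP-D3(BJ)/def2-SVP to B3LYP/def2-SVP//B3LYP-D3(BJ)/def2-SVP, in electronic energy in the gas phase, raises the barrier, counted from the separated molecules, by 7.2 kcal/mol. I keep the basis set for the next step. Going from B3LYP-D3(BJ)/def2-SVP to ωB97X-D/def2-SVP//B3LYP-D3(BJ)/def2-SVP, in electronic energy in the gas phase, raises the barrier, counted from the separated molecules, by 2.2 kcal/mol. Now I change the basis set. Going from B3LYP-D3(BJ)/def2-SVP to M06-2X/6-31G(d)//B3LYP-D3(BJ)/def2-SVP, in electronic energy in the gas phase, moves the barrier, counted from the separated molecules, by 0.9 kcal/mol: the two values count as about the same. Another basis set remains. Going from B3LYP-D3(BJ)/def2-SVP to PBE0-D3(BJ)/def2-TZVP//B3LYP-D3(BJ)/def2-SVP, in electronic energy in the gas phase, lowers the barrier, counted from the separated molecules, by 1.6 kcal/mol.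

Now the barriers themselves, in the same order, starting from the level of the geometry. The calculation arrives at a barrier of 13.6 kcal/mol at B3LYP-D3(BJ)/def2-SVP in the gas phase, in electronic energy, above the separated molecules. With the suffix gone, I write down a barrier of 20.8 kcal/mol at B3LYP/def2-SVP//B3LYP-D3(BJ)/def2-SVP in the gas phase, in electronic energy, above the separated molecules. My next entry is a barrier of 15.8 kcal/mol at ωB97X-D/def2-SVP//B3LYP-D3(BJ)/def2-SVP in the gas phase, in electronic energy, above the separated molecules. Then comes a barrier of 12.7 kcal/mol at M06-2X/6-31G(d)//B3LYP-D3(BJ)/def2-SVP in the gas phase, in electronic energy, above the separated molecules. I close the list with a barrier of 12.0 kcal/mol at PBE0-D3(BJ)/def2-TZVP//B3LYP-D3(BJ)/def2-SVP in the gas phase, in electronic energy, above the separated molecules.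

I turn to the two ends of the step, the separate molecules and `O=[N+]([O-])[C@H]1C[C@@H]2C=C[C@H]1O2`, and keep the order of levels. The computed values begin with a reaction energy of -11.8 kcal/mol at B3LYP-D3(BJ)/def2-SVP in the gas phase, in electronic energy, between the separate, relaxed molecules of the two sides. Next I note a reaction energy of -5.0 kcal/mol at B3LYP/def2-SVP//B3LYP-D3(BJ)/def2-SVP in the gas phase, in electronic energy, between the separate, relaxed molecules of the two sides. Then I write a reaction energy of -17.5 kcal/mol at ωB97X-D/def2-SVP//B3LYP-D3(BJ)/def2-SVP in the gas phase, in electronic energy, between the separate, relaxed molecules of the two sides. After that comes a reaction energy of -18.3 kcal/mol at M06-2X/6-31G(d)//B3LYP-D3(BJ)/def2-SVP in the gas phase, in electronic energy, between the separate, relaxed molecules of the two sides. I finish on a reaction energy of -17.6 kcal/mol at PBE0-D3(BJ)/def2-TZVP//B3LYP-D3(BJ)/def2-SVP in the gas phase, in electronic energy, between the separate, relaxed molecules of the two sides.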